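A student asks: how high is the barrier of this step, and which of the several numbers that people quote for it should I give?

Let us begin with the drawing: `CO[C@H:7]1[CH:9]=[C:2](C2CC2)[C:4]1=O>>CO/[CH:7]=[CH:9]\[C:2](C1CC1)=[C:4]=O`. The reactant is a four-membered ring. C7 carries the methoxy group, C2 across the ring carries the cyclopropyl group, and C4 carries the carbonyl oxygen. C4-C7 breaks, C4-C2 rises to a double bond, C9-C7 rises to a double bond, and C2-C9 drops to a single bond.

The step drawn here, read from left to right, is an electrocyclic ring opening of a cyclobutenone to a vinylketene.

The forecaster reasoned that the product as drawn needed the methoxy group to rotate inward. It expected a penalty for that direction, which would place the barrier above that of an unsubstituted cyclobutenone. The forecaster thought that opening the ring would roughly balance the loss of the ring carbonyl. It also expected the inward methoxy product to be destabilized, so the product should lie above the reactant.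

Now for the numbers, where barriers are counted from the reactant at its lowest located minimum; unless something else is named they are given in electronic energy, in the gas phase, at ωB97M-V/def2-TZVP//B3LYP-D3(BJ)/def2-SVP. On this footing the calculation gives a 38.2 kcal/mol barrier in electronic energy above the reactant at its lowest located minimum at ωB97M-V/def2-TZVP//B3LYP-D3(BJ)/def2-SVP in the gas phase. On the height of the climb, the blind forecast of 33.0 kcal/mol for the barrier in electronic energy above the reactant at its lowest located minimum at ωB97M-V/def2-TZVP//B3LYP-D3(BJ)/def2-SVP in the gas phase came out 5.2 kcal/mol too low.

That is only the starting kind of energy, so let us walk along the ladder. Its next rung is a 36.7 kcal/mol barrier in electronic energy with zero-point energy above the reactant at its lowest located minimum at ωB97M-V/def2-TZVP//B3LYP-D3(BJ)/def2-SVP in the gas phase. Then comes a 36.6 kcal/mol barrier in enthalpy above the reactant at its lowest located minimum at ωB97M-V/def2-TZVP//B3LYP-D3(BJ)/def2-SVP in the gas phase. The rung after that holds a 37.2 kcal/mol barrier in free energy (harmonic, 1 atm) above the reactant at its lowest located minimum at ωB97M-V/def2-TZVP//B3LYP-D3(BJ)/def2-SVP in the gas phase. Treating the low modes apart yields a 37.0 kcal/mol barrier in free energy (low modes after Grimme, 1 atm) above the reactant at its lowest located minimum at ωB97M-V/def2-TZVP//B3LYP-D3(BJ)/def2-SVP in the gas phase.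

The standard state of a free energy for dissolved species is the reference concentration at which each species is counted. With that reference, the harmonic treatment yields a 37.2 kcal/mol barrier in free energy (harmonic, 1 M) above the reactant at its lowest located minimum at ωB97M-V/def2-TZVP//B3LYP-D3(BJ)/def2-SVP in the gas phase. The treatment of the low modes, on the same reference, arrives at a 37.0 kcal/mol barrier in free energy (low modes after Grimme, 1 M) above the reactant at its lowest located minimum at ωB97M-V/def2-TZVP//B3LYP-D3(BJ)/def2-SVP in the gas phase.

You should also ask where the count starts. So far every barrier has been counted from the reactant at its lowest located minimum. The minimum at the reactant end of the path is a starting point of its own, and from it the calculation reaches a 37.7 kcal/mol barrier in electronic energy above the minimum at the reactant end of the path at ωB97M-V/def2-TZVP//B3LYP-D3(BJ)/def2-SVP in the gas phase.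

Finally, where does the step lead? The step has a 3.1 kcal/mol reaction energy in electronic energy between the minima at the two ends of the path at ωB97M-V/def2-TZVP//B3LYP-D3(BJ)/def2-SVP in the gas phase. The path shows a -0.3 kcal/mol reaction energy in electronic energy between the minima at the two ends of the path at B3LYP-D3(BJ)/def2-SVP in the gas phase. The calculation reports a -1.6 kcal/mol reaction energy in electronic energy between the separate, relaxed molecules of the two sides at ωB97M-V/def2-TZVP//B3LYP-D3(BJ)/def2-SVP in the gas phase. The blind forecast of 5.0 kcal/mol for the reaction energy in electronic energy between the separate, relaxed molecules of the two sides at ωB97M-V/def2-TZVP//B3LYP-D3(BJ)/def2-SVP in the gas phase came out 6.6 kcal/mol too high.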